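`CCC[C:3]1=[C:8](Cl)[CH2:5][S:6](=O)(=O)[CH2:2]1`

A propyl chain stands on C3 and a chlorine atom on C8, and these two carbons share the double bond of the ring. C2 is a methylene carbon bonded to C3, and C5 is a methylene carbon bonded to C8. Both methylene carbons are bonded to S6, a sulfur that carries two oxygens. The five ring atoms are C3, C8, C5, S6 and C2.

The reaction as drawn is `CCC[C:3]1=[C:8](Cl)[CH2:5][S:6](=O)(=O)[CH2:2]1>>CCC[C:3]([C:8](Cl)=[CH2:5])=[CH2:2].O=[S:6]=O`.

As drawn, from left to right, this step is a cheletropic loss of sulfur dioxide from a 3-sulfolene to a diene.

Which bonds break? Two do, C5-S6 and C2-S6, and S6 departs with its two oxygens as sulfur dioxide, `O=S=O`.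

What happens in the carbon frame? C5-C8 rises to a double bond, C3-C2 rises to a double bond, and C8-C3 drops to a single bond.

What is new in the organic product? In the diene `CCC[C:3]([C:8](Cl)=[CH2:5])=[CH2:2]`, no ring remains. C2 and C5 are now methylene ends, doubly bonded to C3 and C8 respectively.

Measured from the reactant at its lowest located minimum, the two barriers share one level, B3LYP-D3(BJ)/def2-SVP in the gas phase, which also gave geometries and harmonic frequencies; in this class one molecule passes through the saddle point. Zero-point energy is what a molecule's vibrations keep at absolute zero; a barrier takes in its change from starting point to saddle point. This step's barrier goes from 23.0 kcal/mol in electronic energy to 20.7 kcal/mol with zero-point energy: by -2.3 kcal/mol. The class is counted over 488 steps: their median correction is -2.0 kcal/mol, and four in five of them fall between -2.2 kcal/mol and -1.7 kcal/mol; the step told here lies under that range. To estimate a further step of this class, take 2.0 kcal/mol off its electronic barrier and expect to be within 0.3 kcal/mol, as for at least four in five counted steps. Applied here the rule yields 21.0 kcal/mol, the calculation 20.7 kcal/mol; that leaves 0.3 kcal/mol, which is inside the margin; the margin is the greater distance from the median to an end of the range, so a step past the end nearer the median may still fall inside it. With the geometries unchanged, a better level, ωB97M-V/def2-TZVP, gives this step an electronic barrier of 36.0 kcal/mol.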